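`COC(=O)[c:5]1[n:9][n:7][cH:4][n:2][n:10]1.C[C:8]#[C:6]Br`

Start from the drawing. One partner is a six-membered ring of four nitrogens and two carbons. C5 carries the methyl ester group and C4 carries a hydrogen. Each ring carbon has two nitrogen neighbours: N9 and N10 sit next to C5, N7 and N2 sit next to C4, and N9 is bonded to N7, N10 to N2. The other partner is a short alkyne. C8 and C6 are the two carbons of the triple bond, C8 carries the methyl group and C6 carries the bromine. So the two ends of the alkyne differ, and so do the two ring carbons.

The step as drawn: `COC(=O)[c:5]1[n:9][n:7][cH:4][n:2][n:10]1.C[C:8]#[C:6]Br>>COC(=O)[C@:5]12[N:9]=[N:7][C@H:4]([N:2]=[N:10]1)[C:8](C)=[C:6]2Br`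

The step drawn here, read from left to right, is a Diels-Alder reaction of an azine with an alkyne.

Reading across the arrow: C5-C6 forms, joining the ester-bearing carbon to the bromine-bearing carbon, and C4-C8 forms, joining the hydrogen-bearing carbon to the methyl-bearing carbon. Those are the two new bonds. On the right, C5 and C4 each have four single bonds, and the old ring is now spanned by C6 and C8. In the ring, C5-N9, C5-N10, N2-C4 and N7-C4 each drop to a single bond, N9-N7 and N10-N2 each rise to a double bond, and C6-C8 is drawn double.

Conventions for what comes next: unless the sentence names something else, read every energy as electronic energy at B3LYP-D3(BJ)/def2-SVP in the gas phase and every barrier as measured from the complex of the two partners. Also, bond orders are Wiberg bond orders in the IAO basis. The path runs in one stage.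

Where on the way does the transition state lie? The transition state is reached at 40% of the stretch of the path in which the bonds change.

How high is the climb to it? The calculation finds a 21.6 kcal/mol barrier at B3LYP-D3(BJ)/def2-SVP in the gas phase, in electronic energy, above the complex of the two partners, next to a 23.9 kcal/mol barrier at ωB97M-V/def2-TZVP//B3LYP-D3(BJ)/def2-SVP in the gas phase, in electronic energy, above the complex of the two partners.

And how far have the forming bonds come at that saddle point? At the transition state the two forming bonds stand, on average, at 28% of their change in bond order; under 40% counts as early and over 60% as late, so it is early; the per cent of the stretch measures something else, the place on the way.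

Keep watching C5-C6 and C4-C8: the point at 49% of the stretch of the path in which the bonds change has an electronic energy at B3LYP-D3(BJ)/def2-SVP in the gas phase of 20.2 kcal/mol above the complex of the two partners, with 2.22 Å for C5-C6 (bond order 0.37), 2.04 Å for C4-C8 (0.45).

Then C5-C6 and C4-C8 once more: the point at 96% of that stretch has an energy of -22.9 kcal/mol, with 1.64 Å for C5-C6 (bond order 0.92), 1.55 Å for C4-C8 (0.95).

The path goes on beyond the point at 96% of that stretch: the energy there is still 13.2 kcal/mol above the minimum at the product end of the path. For the whole step the calculation gives a -36.1 kcal/mol reaction energy at B3LYP-D3(BJ)/def2-SVP in the gas phase, in electronic energy, between the minima at the two ends of the path.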